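`CC(=O)c1ccc([C@H:2]2[CH:3]=[CH:9][CH2:4][S@@:7](=O)[O:6]2)cc1`

The reactant carries two groups at its reacting atoms: on C2 a phenyl ring with an acetyl group at the para position, and on S7 an oxygen outside the ring. The step as drawn is `CC(=O)c1ccc([C@H:2]2[CH:3]=[CH:9][CH2:4][S@@:7](=O)[O:6]2)cc1>>CC(=O)c1ccc(/[CH:2]=[CH:3]/[CH:9]=[CH2:4])cc1.O=[S:7]=[O:6]`. As drawn, from left to right, this step is a retro-hetero-Diels-Alder loss of sulfur dioxide from a sultine to a diene.

What does the ring of the reactant hold? It has six atoms in sequence: C2, C3, C9, C4, S7 and O6, with O6 bonded back to C2. C2 also bears one hydrogen and is a stereocentre. S7 is the second stereocentre, a sulfur bonded to C4, to O6 and to the outer oxygen. C3 and C9 each bear one hydrogen and are joined by the one carbon-carbon double bond of the ring. C4 is a methylene carbon between C9 and S7.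

Which bonds break? Two bonds break, C4-S7 and C2-O6. Both belong to the ring, and they link the sulfur unit to the carbon chain at its two ends.

What happens to the bonds that remain? C9-C3 drops to a single bond. C4-C9 rises to a double bond, and C3-C2 rises to a double bond. O6-S7 rises to a double bond. At the saddle point of this step the reacting atoms form a ring of six atoms, and the transition state is endo.

What comes out? Two molecules form: the open-chain diene `[CH2:4]=[CH:9]/[CH:3]=[CH:2]/c1ccc(C(C)=O)cc1`, with its aryl group on C2 and a methylene end at C4, and sulfur dioxide, `O=[S:7]=[O:6]`, with O6 and the outer oxygen each double-bonded to S7. The double bond at C2 is drawn trans.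

Geometries from B3LYP-D3(BJ)/def2-SVP; on them electronic energies in the gas phase, barriers from the reactant at its lowest located minimum. 16.6 kcal/mol at B3LYP-D3(BJ)/def2-SVP, 20.0 kcal/mol at ωB97M-V/def2-TZVP: this step's barrier moves by +3.4 kcal/mol between the two. The 78 steps of its class computed alike show +5.6 kcal/mol in the median for that change, eight of ten between +3.5 kcal/mol and +8.1 kcal/mol: this step lies under the lower end of that span. In eight of ten or more of these steps the class's median, added to the barrier at B3LYP-D3(BJ)/def2-SVP, gave the barrier at ωB97M-V/def2-TZVP to within 2.5 kcal/mol: on a next step of the class computed alike allow for that much. On this step itself 16.6 kcal/mol with the median added gives 22.2 kcal/mol, 2.2 kcal/mol from the 20.0 kcal/mol at ωB97M-V/def2-TZVP: within that allowance.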